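Look at what sits on the reacting atoms in `COC(=O)[N:7]=[N+:6]=[N-:1].CC(C)/[CH:3]=[CH:4]/C>>COC(=O)[N:7]1[N:6]=[N:1][C@H:4](C)[C@H:3]1C(C)C`. On the azide, N7 carries the ester group, N6 stands in the middle of the chain, and N1 is the bare end. On the alkene, C3 carries an isopropyl group and C4 carries a methyl group. Which bonds must change? N7-C3 forms and N1-C4 forms. C3-C4 drops to a single bond, and N7-N6 drops to a single bond as well. The product is a ring of five atoms. As drawn, from left to right, this step is a 1,3-dipolar cycloaddition of an azide to an alkene.

What would you expect from the structures alone? The forecaster reasoned that the ester group on N7 should make the azide more electrophilic and help the reaction. It reasoned that an unconjugated alkene should resist the azide, and that the isopropyl group on C3 should get in the way of N7. It concluded that these two brakes would outweigh the help from the ester group. For the whole step, the forecaster pictured a five-membered ring that would cost the product hardly anything. It expected energy to be released overall.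

So how high is the barrier? Before you can answer, you need to fix the terms. Here the level is ωB97M-V/def2-TZVP//B3LYP-D3(BJ)/def2-SVP in the gas phase, energies are told in electronic energy and a barrier is measured from the separated molecules, save where something else is named. The calculation gives a 20.2 kcal/mol barrier in electronic energy above the separated molecules at ωB97M-V/def2-TZVP//B3LYP-D3(BJ)/def2-SVP in the gas phase. The blind forecast of 24.0 kcal/mol for the barrier in electronic energy above the separated molecules at ωB97M-V/def2-TZVP//B3LYP-D3(BJ)/def2-SVP in the gas phase turned out 3.8 kcal/mol too high.

From where do you count? Two partners can be counted apart, or from the complex that they form. Change the starting point and you get a 23.3 kcal/mol barrier in electronic energy above the complex of the two partners at ωB97M-V/def2-TZVP//B3LYP-D3(BJ)/def2-SVP in the gas phase. How far apart do the two zeros lie? Counted from the complex of the two partners the barrier in electronic energy at B3LYP-D3(BJ)/def2-SVP in the gas phase is 5.6 kcal/mol higher than counted from the separated molecules. The depth of the complex is no sharp number here: in a double-zeta basis close partners borrow each other's basis functions, and that lowers both the complex and the transition state by a few kcal/mol against the separated molecules.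

Now keep the geometries and vary the method. The barrier in electronic energy above the separated molecules in the gas phase, always with the saddle point and the minima on both sides as optimised at B3LYP-D3(BJ)/def2-SVP, comes to 12.6 kcal/mol at B3LYP-D3(BJ)/def2-SVP, 13.3 kcal/mol at PBE0-D3(BJ)/def2-SVP, 17.0 kcal/mol at PBE0-D3(BJ)/def2-TZVP, 18.6 kcal/mol at ωB97X-D/6-311+G(d,p) and 20.2 kcal/mol at ωB97M-V/def2-TZVP. What does each method do against the reference? With B3LYP-D3(BJ)/def2-SVP as the reference, PBE0-D3(BJ)/def2-SVP//B3LYP-D3(BJ)/def2-SVP moves the barrier, counted from the separated molecules, by no more than 0.7 kcal/mol, in electronic energy in the gas phase: the two values count as about the same. With B3LYP-D3(BJ)/def2-SVP as the reference, PBE0-D3(BJ)/def2-TZVP//B3LYP-D3(BJ)/def2-SVP gives a barrier, counted from the separated molecules, that is 4.4 kcal/mol higher, in electronic energy in the gas phase. With B3LYP-D3(BJ)/def2-SVP as the reference, ωB97X-D/6-311+G(d,p)//B3LYP-D3(BJ)/def2-SVP gives a barrier, counted from the separated molecules, that is 6.0 kcal/mol higher, in electronic energy in the gas phase.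

And what happens if you surround the molecules with a continuum? The barrier, counted from the separated molecules, moves by 0.6 kcal/mol on the way from the gas phase into a conductor-like polarizable continuum model of acetonitrile, at B3LYP-D3(BJ)/def2-SVP, in electronic energy: the two values count as about the same. The barrier, counted from the separated molecules, moves by 0.6 kcal/mol on the way from the gas phase into the SMD (solvation model based on density) continuum model of acetonitrile, at B3LYP-D3(BJ)/def2-SVP, in electronic energy: the two values count as about the same. The barrier, counted from the separated molecules, moves by 0.4 kcal/mol on the way from the gas phase into a conductor-like polarizable continuum model of toluene, at B3LYP-D3(BJ)/def2-SVP, in electronic energy: the two values count as about the same. The barrier, counted from the separated molecules, moves by 0.7 kcal/mol on the way from the gas phase into the SMD (solvation model based on density) continuum model of toluene, at B3LYP-D3(BJ)/def2-SVP, in electronic energy: the two values count as about the same.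

Where does the step lead? The two sides show a reaction energy of -34.5 kcal/mol in electronic energy between the separate, relaxed molecules of the two sides at ωB97M-V/def2-TZVP//B3LYP-D3(BJ)/def2-SVP in the gas phase. The blind forecast of -20.0 kcal/mol for the reaction energy in electronic energy between the separate, relaxed molecules of the two sides at ωB97M-V/def2-TZVP//B3LYP-D3(BJ)/def2-SVP in the gas phase turned out 14.5 kcal/mol too high. The path itself has a reaction energy of -31.3 kcal/mol in electronic energy between the minima at the two ends of the path at ωB97M-V/def2-TZVP//B3LYP-D3(BJ)/def2-SVP in the gas phase. It also carries a reaction energy of -26.8 kcal/mol in electronic energy between the minima at the two ends of the path at B3LYP-D3(BJ)/def2-SVP in the gas phase.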